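Look at the reactant `CC1(CC(=O)O)CC1N` as it is drawn, and let us use the labelled form `C[C:2]1(C[C:5](O)=[O:6])C[CH:8]1[NH2:1]` to name the atoms. You have a three-membered carbon ring. One ring carbon, C2, bears a methyl group and a methylene arm that ends in the carboxylic acid carbon C5, with its carbonyl oxygen O6 and a hydroxyl group. The neighbouring ring carbon, C8, bears the amino group, whose nitrogen is N1 and one of whose hydrogens is H1.

Now look at the product `[H]/[N:1]=[CH:8]/C[C:2]1(C)C[C:5]1(O)[OH:6]`. What has happened? The old ring is opened: C2-C8 breaks. A new three-membered ring closes: C2-C5 forms, so the former acid carbon is now a ring atom with two hydroxyl groups. Where does the second hydroxyl hydrogen come from? From the amine: N1-H1 breaks and O6-H1 forms. In the drawings C8-N1 rises to a double bond, and C5-O6 drops to a single bond. At the saddle point the reacting atoms form a ring of six atoms: N1, H1, O6, C5, C2 and C8.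

Four bonds made or broken in the same step: how high is the barrier, and how does that number move when the level is changed? We need a convention for the energies: unless something else is named, an energy here is an electronic energy at B3LYP-D3(BJ)/def2-SVP in the gas phase, and a barrier is counted from the minimum at the reactant end of the path. For the geometry's own level the calculation gives a 50.3 kcal/mol barrier in electronic energy above the minimum at the reactant end of the path at B3LYP-D3(BJ)/def2-SVP in the gas phase. The product side of the path comes with a reaction energy of 25.2 kcal/mol in electronic energy between the minima at the two ends of the path at B3LYP-D3(BJ)/def2-SVP in the gas phase.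

Start with the same functional, stripped of its dispersion term. There the calculation gives a 50.8 kcal/mol barrier in electronic energy above the minimum at the reactant end of the path at B3LYP/def2-SVP//B3LYP-D3(BJ)/def2-SVP in the gas phase. What does the term do, then? You can see that at B3LYP-D3(BJ)/def2-SVP, in electronic energy, the D3(BJ) dispersion term moves the barrier, counted from the minimum at the reactant end of the path, by 0.5 kcal/mol, which counts as about the same.

Next functional, and with it the next basis set. Here the calculation gives a 56.3 kcal/mol barrier in electronic energy above the minimum at the reactant end of the path at M06-2X/def2-TZVP//B3LYP-D3(BJ)/def2-SVP in the gas phase, and going from B3LYP-D3(BJ)/def2-SVP to M06-2X/def2-TZVP//B3LYP-D3(BJ)/def2-SVP, in electronic energy in the gas phase, raises the barrier, counted from the minimum at the reactant end of the path, by 6.0 kcal/mol. The reaction energy is found as a reaction energy of 25.2 kcal/mol in electronic energy between the minima at the two ends of the path at M06-2X/def2-TZVP//B3LYP-D3(BJ)/def2-SVP in the gas phase.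

One functional remains. For the energy between the ends of the path the calculation gives a reaction energy of 25.8 kcal/mol in electronic energy between the minima at the two ends of the path at ωB97M-V/def2-TZVP//B3LYP-D3(BJ)/def2-SVP in the gas phase. For the climb it gives a 57.1 kcal/mol barrier in electronic energy above the minimum at the reactant end of the path at ωB97M-V/def2-TZVP//B3LYP-D3(BJ)/def2-SVP in the gas phase, and going from B3LYP-D3(BJ)/def2-SVP to ωB97M-V/def2-TZVP//B3LYP-D3(BJ)/def2-SVP, in electronic energy in the gas phase, raises the barrier, counted from the minimum at the reactant end of the path, by 6.8 kcal/mol.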